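Start with the drawing: `O=C[C@H]1C[C@H:4]2[N:7]=[N:8][C@@H:3]1[CH:1]=[N:9]2>>O=C[C@H]1C[CH:4]=[N:9][CH:1]=[CH:3]1.[N:8]#[N:7]`. C3 and C4 are the two bridgeheads of `O=C[C@H]1C[C@@H:4]2[N:9]=[CH:1][C@H:3]1[N:8]=[N:7]2`. Three bridges join them: N7 and N8, doubly bonded to each other; C1 and N9, also doubly bonded to each other; and two saturated carbons. The aldehyde group stands on the saturated carbon next to C3, and a methylene links that carbon to C4. So neither bridgehead carries the aldehyde itself. C3 holds N8 and C1, while C4 holds N7 and N9.

C3-N8 and N7-C4 break, which releases dinitrogen. C3-C1 rises to a double bond and C4-N9 rises to a double bond, while N9-C1 drops to a single bond. The ring of `O=C[C@@H]1C=CN=CC1` is six-membered.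

As drawn, from left to right, this step is a retro-Diels-Alder loss of dinitrogen from the bicyclic adduct of an azine and an alkene.

From the structures one would expect an easy step. The forecaster reasoned that the two carbon-nitrogen bonds to the azo bridge would be weak and long, so they should break readily. Leaving dinitrogen should bring a very strong triple bond, and the forecaster argued that this would give a strongly negative reaction energy. New conjugation in the product ring should add to that driving force.

Now to the height of the step. The level is ωB97M-V/def2-TZVP//B3LYP-D3(BJ)/def2-SVP in the gas phase and the energies are given in electronic energy, unless something else is named; a barrier is counted from the reactant at its lowest located minimum. The calculation gives the step a barrier of 10.8 kcal/mol in electronic energy above the reactant at its lowest located minimum at ωB97M-V/def2-TZVP//B3LYP-D3(BJ)/def2-SVP in the gas phase. On the climb itself: the blind forecast of 19.0 kcal/mol for the barrier in electronic energy above the reactant at its lowest located minimum at ωB97M-V/def2-TZVP//B3LYP-D3(BJ)/def2-SVP in the gas phase came out 8.2 kcal/mol too high.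

That is the bare electronic figure, and the same saddle point can be quoted in other kinds of energy. With zero-point energy the step has a barrier of 8.9 kcal/mol in electronic energy with zero-point energy above the reactant at its lowest located minimum at ωB97M-V/def2-TZVP//B3LYP-D3(BJ)/def2-SVP in the gas phase.

The next quantity of activation is the heat taken up at constant pressure in going from the reactant to the saddle point. For this step the enthalpy entry is a barrier of 9.1 kcal/mol in enthalpy above the reactant at its lowest located minimum at ωB97M-V/def2-TZVP//B3LYP-D3(BJ)/def2-SVP in the gas phase.

Free energy comes next, first with every mode harmonic. That treatment yields a barrier of 8.7 kcal/mol in free energy (harmonic, 1 atm) above the reactant at its lowest located minimum at ωB97M-V/def2-TZVP//B3LYP-D3(BJ)/def2-SVP in the gas phase. Treating the low modes separately yields a barrier of 8.7 kcal/mol in free energy (low modes after Grimme, 1 atm) above the reactant at its lowest located minimum at ωB97M-V/def2-TZVP//B3LYP-D3(BJ)/def2-SVP in the gas phase. The other standard state yields a barrier of 8.7 kcal/mol in free energy (low modes after Grimme, 1 M) above the reactant at its lowest located minimum at ωB97M-V/def2-TZVP//B3LYP-D3(BJ)/def2-SVP in the gas phase. For the same change of kind on the geometry level alone, going from electronic energy to free energy (low modes after Grimme, 1 atm) at B3LYP-D3(BJ)/def2-SVP in the gas phase lowers the barrier, counted from the reactant at its lowest located minimum, by 2.1 kcal/mol.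

Then the starting point of the count. There is one reactant molecule here, and the path has its own minimum at the reactant end. The step has a barrier of 10.8 kcal/mol in electronic energy above the minimum at the reactant end of the path at ωB97M-V/def2-TZVP//B3LYP-D3(BJ)/def2-SVP in the gas phase.

Last, where the step leads. The path ends with a reaction energy in electronic energy between the minima at the two ends of the path at ωB97M-V/def2-TZVP//B3LYP-D3(BJ)/def2-SVP in the gas phase that comes to -36.6 kcal/mol. The geometry level has a reaction energy in electronic energy between the minima at the two ends of the path at B3LYP-D3(BJ)/def2-SVP in the gas phase that comes to -34.4 kcal/mol. The calculation also has a reaction energy in electronic energy between the separate, relaxed molecules of the two sides at ωB97M-V/def2-TZVP//B3LYP-D3(BJ)/def2-SVP in the gas phase that comes to -34.9 kcal/mol. The blind forecast of -47.0 kcal/mol for the reaction energy in electronic energy between the separate, relaxed molecules of the two sides at ωB97M-V/def2-TZVP//B3LYP-D3(BJ)/def2-SVP in the gas phase came out 12.1 kcal/mol too low.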